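`CC[C:2](/[CH:1]=[N:3]/COC)=[N+:9]=[N-:8]`

Which groups sit on the atoms that will react, and which sit next to them? An ethyl group stands on C2, and C2 also carries the diazo unit, with N9 joined to the terminal N8. C1 bears one hydrogen and is double-bonded to N3, and N3 carries the methoxymethyl group. The step in question is `CC[C:2](/[CH:1]=[N:3]/COC)=[N+:9]=[N-:8]>>CC[c:2]1[cH:1][n:3](COC)[n:8][n:9]1`. As drawn, from left to right, this step is a ring closure of an alpha-diazoimine to a 1,2,3-triazole. What has to change? N3-N8 forms, and the product `CCc1cn(COC)nn1` holds a five-membered ring.

What would anyone have expected before a calculation? The forecaster reasoned that the lone pair on N3 would attack the electrophilic terminal nitrogen N8. It thought the drawn arrangement would cost little in conformation. The forecaster argued that conjugation with the imine would stabilise the diazo carbon and keep the barrier from vanishing. It reasoned that the transition state would be early and that the new bond would be only partly formed. The forecaster expected the step to run downhill because a stable triazole would replace a high-energy diazo compound.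

How high is the climb, and from what zero does it start? Unless something else is named, barriers are counted from the reactant at its lowest located minimum and given in electronic energy, in the gas phase, at ωB97M-V/def2-TZVP//B3LYP-D3(BJ)/def2-SVP. The saddle point stands at a barrier of 10.7 kcal/mol at ωB97M-V/def2-TZVP//B3LYP-D3(BJ)/def2-SVP in the gas phase, in electronic energy, above the reactant at its lowest located minimum. The blind forecast of 13.0 kcal/mol for the barrier in electronic energy above the reactant at its lowest located minimum at ωB97M-V/def2-TZVP//B3LYP-D3(BJ)/def2-SVP in the gas phase proved 2.3 kcal/mol too high.

Which other starting point does the path offer? Counted from the start of the path itself, the calculation has a barrier of 9.4 kcal/mol at ωB97M-V/def2-TZVP//B3LYP-D3(BJ)/def2-SVP in the gas phase, in electronic energy, above the minimum at the reactant end of the path.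

How much does the height depend on the method? Keeping the structures of the saddle point and of the minima on both sides as B3LYP-D3(BJ)/def2-SVP gave them, the barrier in electronic energy above the reactant at its lowest located minimum in the gas phase is 10.1 kcal/mol at B3LYP-D3(BJ)/def2-SVP, 12.0 kcal/mol at M06-2X/6-31G(d), 13.8 kcal/mol at M06-2X/def2-TZVP, 10.7 kcal/mol at PBE0-D3(BJ)/def2-TZVP and 10.7 kcal/mol at ωB97M-V/def2-TZVP. How far does each of the other levels stand from the one that supplied the geometries? In electronic energy in the gas phase, the change from B3LYP-D3(BJ)/def2-SVP to M06-2X/6-31G(d)//B3LYP-D3(BJ)/def2-SVP raises the barrier, counted from the reactant at its lowest located minimum, by 1.9 kcal/mol. Then, in electronic energy in the gas phase, the change from B3LYP-D3(BJ)/def2-SVP to M06-2X/def2-TZVP//B3LYP-D3(BJ)/def2-SVP raises the barrier, counted from the reactant at its lowest located minimum, by 3.7 kcal/mol. Finally, in electronic energy in the gas phase, the change from B3LYP-D3(BJ)/def2-SVP to PBE0-D3(BJ)/def2-TZVP//B3LYP-D3(BJ)/def2-SVP moves the barrier, counted from the reactant at its lowest located minimum, by 0.6 kcal/mol: the two values count as about the same.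

Where does the step lead? The step shows a reaction energy of -28.0 kcal/mol at ωB97M-V/def2-TZVP//B3LYP-D3(BJ)/def2-SVP in the gas phase, in electronic energy, between the reactant and the product, each at its lowest located minimum. The blind forecast of -36.0 kcal/mol for the reaction energy in electronic energy between the reactant and the product, each at its lowest located minimum at ωB97M-V/def2-TZVP//B3LYP-D3(BJ)/def2-SVP in the gas phase proved 8.0 kcal/mol too low. The path has a reaction energy of -29.2 kcal/mol at ωB97M-V/def2-TZVP//B3LYP-D3(BJ)/def2-SVP in the gas phase, in electronic energy, between the minima at the two ends of the path. The path also has a reaction energy of -24.6 kcal/mol at B3LYP-D3(BJ)/def2-SVP in the gas phase, in electronic energy, between the minima at the two ends of the path.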